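Which bonds have to be made and which broken is read from the labelled structures: `CC(C)[C:1](C(C)C)=[C:4]=O.[CH:5]#[CH:3]>>CC(C)[C:1]1(C(C)C)[C:4](=O)[CH:5]=[CH:3]1`. The step drawn here, read from left to right, is a [2+2] cycloaddition of a ketene with an alkyne to a cyclobutenone. Two bonds form, C1-C3 and C4-C5. None of the bonds drawn in the reactants is cut outright: C1-C4 drops to a single bond, and C5-C3 drops to a double bond. The ketene `CC(C)[C:1](=[C:4]=O)C(C)C` is a short cumulated chain, in which C1 is doubly bonded to C4 and C4 is doubly bonded to its oxygen. C1 carries two isopropyl groups, each attached through its central carbon, and it carries no hydrogen. C4 carries nothing beyond C1 and the oxygen, and its carbon-oxygen double bond stands unchanged on both sides of the arrow. The alkyne `[CH:5]#[CH:3]` is acetylene itself: C5 and C3 are joined by a triple bond, and each bears one hydrogen and no other group. Its two ends are equivalent as drawn, so the labels C5 and C3 only keep the atoms apart. The product `CC(C)[C:1]1(C(C)C)[CH:3]=[CH:5][C:4]1=O` holds a new four-membered ring. C1 now has four carbon neighbours, the two isopropyl groups, C3 and C4, while C4 has become a ring carbonyl carbon bonded to C1, C5 and the oxygen. C5 and C3 each retain their hydrogen and are linked by the double bond of the ring. Electronic energies in the gas phase, barriers from the separated molecules; both levels on geometries from B3LYP-D3(BJ)/def2-SVP. From B3LYP/def2-SVP to B3LYP-D3(BJ)/def2-SVP this step's barrier goes from 31.6 kcal/mol to 25.3 kcal/mol: by -6.3 kcal/mol. That move has a median of -6.5 kcal/mol in its class (51 steps computed alike) and runs from -8.1 kcal/mol to -4.7 kcal/mol in eight of ten: this step lies inside that span. For a next step of this class computed alike: add the class's median to the barrier at B3LYP/def2-SVP and allow for 1.8 kcal/mol: in eight of ten or more of these steps the sum lay that near the barrier at B3LYP-D3(BJ)/def2-SVP. For this step the sum is 25.1 kcal/mol and the barrier at B3LYP-D3(BJ)/def2-SVP 25.3 kcal/mol: 0.2 kcal/mol apart, within the allowance; with nothing added the two barriers lie 6.3 kcal/mol apart; this step is itself among the 51 steps counted.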